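How high is the barrier of the step `C1C[N+:9]([O-:1])=[CH:3]C1.C/[CH:8]=[CH:2]/C=O>>C[C@H:8]1[C@H:3]2CCC[N:9]2[O:1][C@@H:2]1C=O`, and how does the number depend on the kind of energy quoted?

In the first molecule, C3 carries one hydrogen and is double-bonded to N9, and both atoms sit in a five-membered ring. N9 bears O1, and these two atoms carry the formal plus and minus charges. In the second molecule, C8 bears a methyl group, C2 bears the formyl group, and C8-C2 is the double bond. C3-C8 and O1-C2 form, so two bonds form and a five-membered ring closes through C3, C8, C2, O1 and N9. C3-N9 and C8-C2 each drop to a single bond.

The step drawn here, read from left to right, is a 1,3-dipolar cycloaddition of a nitrone to an alkene.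

The transition state considered here is exo, with the formyl group s-cis to the C8-C2 double bond, and its reacting atoms form a ring of five.

The forecaster reasoned that the formyl group on C2 would lower the barrier relative to an unactivated alkene. The forecaster judged that the methyl group on C8 would add a cost at C3-C8. The forecaster reasoned that turning two pi bonds into two sigma bonds would make the step strongly exothermic. The forecaster thought that the lost conjugation of the alkene and the dipolar stabilization of the nitrone would temper this.

For the numbers, what follows is electronic energy at ωB97M-V/def2-TZVP on geometries from B3LYP-D3(BJ)/def2-SVP in the gas phase, with each barrier counted from the separated molecules, wherever nothing else is named. The calculation finds a barrier of 12.3 kcal/mol above the separated molecules, in electronic energy at ωB97M-V/def2-TZVP//B3LYP-D3(BJ)/def2-SVP in the gas phase. The blind forecast of 12.0 kcal/mol for the barrier in electronic energy above the separated molecules at ωB97M-V/def2-TZVP//B3LYP-D3(BJ)/def2-SVP in the gas phase proved 0.3 kcal/mol too low, which counts as a hit.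

The first correction brings a barrier of 14.1 kcal/mol above the separated molecules, in electronic energy with zero-point energy at ωB97M-V/def2-TZVP//B3LYP-D3(BJ)/def2-SVP in the gas phase. Next on the ladder comes a barrier of 13.4 kcal/mol above the separated molecules, in enthalpy at ωB97M-V/def2-TZVP//B3LYP-D3(BJ)/def2-SVP in the gas phase. The following rung has a barrier of 27.3 kcal/mol above the separated molecules, in free energy (harmonic, 1 atm) at ωB97M-V/def2-TZVP//B3LYP-D3(BJ)/def2-SVP in the gas phase. The treatment of the low modes turns this into a barrier of 27.7 kcal/mol above the separated molecules, in free energy (low modes after Grimme, 1 atm) at ωB97M-V/def2-TZVP//B3LYP-D3(BJ)/def2-SVP in the gas phase.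

The standard state of a free energy for dissolved species is the reference concentration at which each species is counted, conventionally a fixed molarity in place of a fixed gas pressure. With that reference, the harmonic treatment gives a barrier of 25.4 kcal/mol above the separated molecules, in free energy (harmonic, 1 M) at ωB97M-V/def2-TZVP//B3LYP-D3(BJ)/def2-SVP in the gas phase. The low-mode treatment gives a barrier of 25.8 kcal/mol above the separated molecules, in free energy (low modes after Grimme, 1 M) at ωB97M-V/def2-TZVP//B3LYP-D3(BJ)/def2-SVP in the gas phase.

What remains is where the step leads. The path shows a reaction energy that comes to -14.0 kcal/mol between the minima at the two ends of the path, in electronic energy at B3LYP-D3(BJ)/def2-SVP in the gas phase. It also shows a reaction energy that comes to -22.5 kcal/mol between the minima at the two ends of the path, in electronic energy at ωB97M-V/def2-TZVP//B3LYP-D3(BJ)/def2-SVP in the gas phase. The two sides have a reaction energy that comes to -28.3 kcal/mol between the separate, relaxed molecules of the two sides, in electronic energy at ωB97M-V/def2-TZVP//B3LYP-D3(BJ)/def2-SVP in the gas phase. The blind forecast of -25.0 kcal/mol for the reaction energy in electronic energy between the separate, relaxed molecules of the two sides at ωB97M-V/def2-TZVP//B3LYP-D3(BJ)/def2-SVP in the gas phase proved 3.3 kcal/mol too high.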